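Look at what sits on the reacting atoms in the reaction as drawn: `Fc1ccc([N:8]=[N+:1]=[N-:3])cc1.CS[C:7]#[CH:5]>>CS[c:7]1[n:8](-c2ccc(F)cc2)[n:1][n:3][cH:5]1`. N8, the azide nitrogen, carries the para-fluorophenyl ring, and N3 is the bare terminal nitrogen of the azide. On the alkyne, C7 carries the methylthio group and C5 carries a hydrogen. What must happen? N8-C7 forms and N3-C5 forms, and the product has a ring of five atoms: N8, N1, N3, C5 and C7.

The step drawn here, read from left to right, is a 1,3-dipolar cycloaddition of an azide to an alkyne.

What barrier should you look for? The forecaster reasoned that the azide must bend and the alkyne must distort before the two ends reach bonding distance. The forecaster judged the orbital match between the partners to be only modest. The methylthio group should raise the occupied orbital of the alkyne. Sulfur next to the aryl-bearing nitrogen should cost a little at the saddle point. The fluorinated ring should help marginally. And the energy of reaction? The forecaster reasoned that two pi bonds would give way to two sigma bonds in a new triazole ring. The thioether should weaken the conjugation of the product slightly.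

The setting, unless another is named: electronic energy, ωB97M-V/def2-TZVP//B3LYP-D3(BJ)/def2-SVP, the gas phase, with a barrier measured from the separated molecules.

How high is the saddle point? The calculation places it at a barrier of 18.8 kcal/mol in electronic energy above the separated molecules at ωB97M-V/def2-TZVP//B3LYP-D3(BJ)/def2-SVP in the gas phase. The blind forecast of 24.0 kcal/mol for the barrier in electronic energy above the separated molecules at ωB97M-V/def2-TZVP//B3LYP-D3(BJ)/def2-SVP in the gas phase proved 5.2 kcal/mol too high.

Now you can change the kind of energy. What does zero-point energy do? The climb comes out as a barrier of 19.3 kcal/mol in electronic energy with zero-point energy above the separated molecules at ωB97M-V/def2-TZVP//B3LYP-D3(BJ)/def2-SVP in the gas phase. Enthalpy gives a barrier of 19.0 kcal/mol in enthalpy above the separated molecules at ωB97M-V/def2-TZVP//B3LYP-D3(BJ)/def2-SVP in the gas phase. With harmonic free energy you reach a barrier of 31.3 kcal/mol in free energy (harmonic, 1 atm) above the separated molecules at ωB97M-V/def2-TZVP//B3LYP-D3(BJ)/def2-SVP in the gas phase.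

The treatment of low modes after Grimme gives each vibration an entropy between that of a harmonic oscillator and that of a free rotor, closer to the rotor the softer the vibration, while zero-point energy and enthalpy stay harmonic. That treatment gives you a barrier of 32.5 kcal/mol in free energy (low modes after Grimme, 1 atm) above the separated molecules at ωB97M-V/def2-TZVP//B3LYP-D3(BJ)/def2-SVP in the gas phase. Change the standard state, and the harmonic value becomes a barrier of 29.4 kcal/mol in free energy (harmonic, 1 M) above the separated molecules at ωB97M-V/def2-TZVP//B3LYP-D3(BJ)/def2-SVP in the gas phase. The same change with the Grimme treatment leaves you at a barrier of 30.6 kcal/mol in free energy (low modes after Grimme, 1 M) above the separated molecules at ωB97M-V/def2-TZVP//B3LYP-D3(BJ)/def2-SVP in the gas phase.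

What about the level of theory? With the saddle point and the minima on both sides kept as optimised at B3LYP-D3(BJ)/def2-SVP, the barrier in electronic energy above the separated molecules in the gas phase comes to 12.4 kcal/mol at B3LYP-D3(BJ)/def2-SVP, 17.6 kcal/mol at B3LYP/6-31G(d), 15.9 kcal/mol at B3LYP-D3(BJ)/def2-TZVP, 12.4 kcal/mol at PBE0-D3(BJ)/def2-SVP and 18.8 kcal/mol at ωB97M-V/def2-TZVP. Take each against the level of the geometry. From B3LYP-D3(BJ)/def2-SVP to B3LYP/6-31G(d)//B3LYP-D3(BJ)/def2-SVP the barrier, counted from the separated molecules, rises by 5.2 kcal/mol; both barriers are in electronic energy in the gas phase. Next, from B3LYP-D3(BJ)/def2-SVP to B3LYP-D3(BJ)/def2-TZVP//B3LYP-D3(BJ)/def2-SVP the barrier, counted from the separated molecules, rises by 3.5 kcal/mol; both barriers are in electronic energy in the gas phase. From B3LYP-D3(BJ)/def2-SVP to PBE0-D3(BJ)/def2-SVP//B3LYP-D3(BJ)/def2-SVP the barrier, counted from the separated molecules, moves by 0.0 kcal/mol: the two values count as about the same; both barriers are in electronic energy in the gas phase.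

Where does the step lead? The path ends with a reaction energy that comes to -65.0 kcal/mol in electronic energy between the minima at the two ends of the path at ωB97M-V/def2-TZVP//B3LYP-D3(BJ)/def2-SVP in the gas phase. The calculation also has a reaction energy that comes to -62.9 kcal/mol in electronic energy between the minima at the two ends of the path at B3LYP-D3(BJ)/def2-SVP in the gas phase. The two sides show a reaction energy that comes to -71.2 kcal/mol in electronic energy between the separate, relaxed molecules of the two sides at ωB97M-V/def2-TZVP//B3LYP-D3(BJ)/def2-SVP in the gas phase. The blind forecast of -55.0 kcal/mol for the reaction energy in electronic energy between the separate, relaxed molecules of the two sides at ωB97M-V/def2-TZVP//B3LYP-D3(BJ)/def2-SVP in the gas phase proved 16.2 kcal/mol too high.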